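Bonds to make in `CC[C:9](C)=[N+:3]=[N-:8].COC(=O)CC[C:7]#[CH:4]>>CC[C@@:9]1(C)[N:3]=[N:8][C:7](CCC(=O)OC)=[CH:4]1`: C9-C4 and N8-C7. Read the left side atom by atom. C9 is the diazo carbon, carrying a methyl and an ethyl group, and it is double-bonded to N3, with N8 at the end of that chain of three atoms. C4 is the terminal alkyne carbon with its hydrogen. C7 is the inner alkyne carbon and carries a chain of two methylene groups ending in the methyl ester. On the way to the right side, C9-N3 drops to a single bond and C4-C7 drops to a double bond. On the right, C9, N3, N8, C7 and C4 make a five-membered ring, and C9 is now a stereocentre still holding its methyl and ethyl groups.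

The step drawn here, read from left to right, is a 1,3-dipolar cycloaddition of a diazo compound to an alkyne.

The geometry comes from B3LYP-D3(BJ)/def2-SVP: the saddle point and the minima on both sides were optimised there, and each other level in these notes is a single point on those geometries. At the saddle point the reacting atoms form a ring of five atoms.

Open for me: how high is the saddle point above the two separated molecules? How far does that number differ from one level to the next on these same structures? And what is the energy of the whole step at each level?

Convention for these notes: the level is B3LYP-D3(BJ)/def2-SVP in the gas phase, the energies are given in electronic energy and a barrier is counted from the separated molecules, unless something else is named.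

Shifts come before the barriers themselves. I list them by name: the two levels with a common basis set, one functional after the other, then a second basis set under the same functional. To begin, set against B3LYP-D3(BJ)/def2-SVP, M06-2X/6-311+G(d,p)//B3LYP-D3(BJ)/def2-SVP raises the barrier, counted from the separated molecules, by 3.8 kcal/mol; both barriers are in electronic energy in the gas phase. Next on my list, set against B3LYP-D3(BJ)/def2-SVP, ωB97X-D/6-311+G(d,p)//B3LYP-D3(BJ)/def2-SVP raises the barrier, counted from the separated molecules, by 5.3 kcal/mol; both barriers are in electronic energy in the gas phase. With the second basis set, set against B3LYP-D3(BJ)/def2-SVP, ωB97X-D/def2-TZVP//B3LYP-D3(BJ)/def2-SVP raises the barrier, counted from the separated molecules, by 7.5 kcal/mol; both barriers are in electronic energy in the gas phase.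

Now the barriers themselves, in the same order, with the two levels that share the geometry's functional at the head. For this step, one set of structures, the saddle point and the minima on both sides as optimised at B3LYP-D3(BJ)/def2-SVP, gives a barrier in electronic energy above the separated molecules in the gas phase of 6.6 kcal/mol at B3LYP-D3(BJ)/def2-SVP, 5.6 kcal/mol at B3LYP-D3(BJ)/6-31G(d), 10.4 kcal/mol at M06-2X/6-311+G(d,p), 11.9 kcal/mol at ωB97X-D/6-311+G(d,p) and 14.1 kcal/mol at ωB97X-D/def2-TZVP.

The reaction energies get a paragraph of their own, in that order again. The calculation has a reaction energy of -57.9 kcal/mol at B3LYP-D3(BJ)/def2-SVP in the gas phase, in electronic energy, between the separate, relaxed molecules of the two sides. Beside it stands a reaction energy of -61.2 kcal/mol at B3LYP-D3(BJ)/6-31G(d)//B3LYP-D3(BJ)/def2-SVP in the gas phase, in electronic energy, between the separate, relaxed molecules of the two sides. Then come a reaction energy of -58.1 kcal/mol at M06-2X/6-311+G(d,p)//B3LYP-D3(BJ)/def2-SVP in the gas phase, in electronic energy, between the separate, relaxed molecules of the two sides and a reaction energy of -60.4 kcal/mol at ωB97X-D/6-311+G(d,p)//B3LYP-D3(BJ)/def2-SVP in the gas phase, in electronic energy, between the separate, relaxed molecules of the two sides. The entry that closes my list is a reaction energy of -57.8 kcal/mol at ωB97X-D/def2-TZVP//B3LYP-D3(BJ)/def2-SVP in the gas phase, in electronic energy, between the separate, relaxed molecules of the two sides.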